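The bonds at stake in `C[C@@]1(C=O)C[C@H:3]2[N:9]=[N:5][C@:2]1(C)[N:4]=[N:1]2>>C[C@@]1(C=O)C[CH:3]=[N:9][N:5]=[C:2]1C.[N:1]#[N:4]` are, on the breaking side, C2-N4 and N1-C3. Drawn side by side, the two structures show no new bond between atoms that were apart. Four further bonds change their order. C2-N5 rises to a double bond, and C3-N9 rises to a double bond as well. N9-N5 drops to a single bond. N4-N1, a double bond in the reactant, becomes the triple bond of `N#N`. The reactant `C[C@@]1(C=O)C[C@H]2N=N[C@]1(C)N=N2` holds these two nitrogen pairs in two of its bridges, with a third bridge of two carbons: a methylene and a quaternary carbon that bears a methyl group and an aldehyde group. What remains is the six-membered ring of `CC1=NN=CC[C@@]1(C)C=O`.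

As drawn, from left to right, this step is a retro-Diels-Alder loss of dinitrogen from the bicyclic adduct of an azine and an alkene.

How high is the barrier of this step? In which kind of energy is it quoted, and from which point is it counted? What happens to the number when the kind of energy changes?

Throughout, the level is ωB97M-V/def2-TZVP//B3LYP-D3(BJ)/def2-SVP in the gas phase and the energies are given in electronic energy, unless something else is named; a barrier is counted from the reactant at its lowest located minimum. For this loss of dinitrogen the calculation finds a barrier in electronic energy above the reactant at its lowest located minimum at ωB97M-V/def2-TZVP//B3LYP-D3(BJ)/def2-SVP in the gas phase that comes to 13.0 kcal/mol.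

The first correction is the zero-point energy of the vibrations. It brings a barrier in electronic energy with zero-point energy above the reactant at its lowest located minimum at ωB97M-V/def2-TZVP//B3LYP-D3(BJ)/def2-SVP in the gas phase that comes to 11.2 kcal/mol. The thermal terms of the enthalpy come next. Next in line stands a barrier in enthalpy above the reactant at its lowest located minimum at ωB97M-V/def2-TZVP//B3LYP-D3(BJ)/def2-SVP in the gas phase that comes to 11.4 kcal/mol.

Free energy is the following kind to place. Here the calculation arrives at a barrier in free energy (harmonic, 1 atm) above the reactant at its lowest located minimum at ωB97M-V/def2-TZVP//B3LYP-D3(BJ)/def2-SVP in the gas phase that comes to 11.0 kcal/mol. The low vibrational modes admit a treatment of their own. That treatment yields a barrier in free energy (low modes after Grimme, 1 atm) above the reactant at its lowest located minimum at ωB97M-V/def2-TZVP//B3LYP-D3(BJ)/def2-SVP in the gas phase that comes to 11.0 kcal/mol.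

The standard state of a free energy for dissolved species is a fixed reference concentration at which every species is taken, in place of a fixed reference pressure. On this footing the step has a barrier in free energy (harmonic, 1 M) above the reactant at its lowest located minimum at ωB97M-V/def2-TZVP//B3LYP-D3(BJ)/def2-SVP in the gas phase that comes to 11.0 kcal/mol. Alongside it stands a barrier in free energy (low modes after Grimme, 1 M) above the reactant at its lowest located minimum at ωB97M-V/def2-TZVP//B3LYP-D3(BJ)/def2-SVP in the gas phase that comes to 11.0 kcal/mol.

There remains the starting point of the count. One molecule enters the step, so no partners have to be brought together. The path nevertheless begins at a minimum of its own, and that minimum is a second possible zero. On that count stands a barrier in electronic energy above the minimum at the reactant end of the path at ωB97M-V/def2-TZVP//B3LYP-D3(BJ)/def2-SVP in the gas phase that comes to 12.4 kcal/mol.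

Two values remain for where the step leads. The calculation places the products at a -36.2 kcal/mol reaction energy in electronic energy between the minima at the two ends of the path at B3LYP-D3(BJ)/def2-SVP in the gas phase. The companion value is a -38.2 kcal/mol reaction energy in electronic energy between the minima at the two ends of the path at ωB97M-V/def2-TZVP//B3LYP-D3(BJ)/def2-SVP in the gas phase.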